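`c12c(ccc(C(C)(C)C(NC(C)(C)C)=O)c1)[n:5]([CH2:2]C(NC(C)(C)C)=O)[c:10]([cH:7]2)-[c:3]1[cH:8]cc(F)c[c:9]1[F:6]`

Start with what sits beside the moving bond, on this indole with a fluorinated phenyl ring hanging off its carbon C10: `c12c(ccc(C(C)(C)C(NC(C)(C)C)=O)c1)[n:5]([CH2:2]C(NC(C)(C)C)=O)[c:10]([cH:7]2)-[c:3]1[cH:8]cc(F)c[c:9]1[F:6]`. Around C10-C3, C7 bears a hydrogen, N5 bears a methylene carbon, C8 bears a hydrogen and C9 bears a fluorine. The labels worth tracking on those neighbours are H7, H2, H8 and F6. That methylene carbon leads on to a tert-butyl amide, and a dimethyl carbon on the benzene part of the indole carries another tert-butyl amide. Another fluorine sits on the phenyl ring, opposite C3. The motion is the passage of two linked aromatic rings through one plane. The drawing leaves plenty open. Which atoms pair up as the rings go through? How far out of the plane do the rings sit at either end? Which edge brings the tightest contact? What is the barrier, and does the end land level with the start? The source of both energies and geometries is OrbMol v2 (a neural network potential). Pairing first. In the flat form N5 lines up with C8, and C7 with C9. Then the turn itself, read at each stopping point. Before the turn the twist about C10-C3 is about 65°, at the saddle point 1°, after the turn about 60°. The dihedral angle N5-C10-C3-C9 is -179° in the transition state. Time to check the neighbours, atom by atom. On the edge where N5 faces C8, the closest contact at the transition state is H2···H8 at 1.89 Å. At the saddle point, where C7 meets C9, H7···F6 is down to 2.10 Å. The potential aims to copy ωB97M-V/def2-TZVPD. A last look at the frame. C10-C3 passes from 1.47 Å through 1.48 Å at the saddle point to 1.47 Å. The angle C10-C3-C9 is 121° at all three points. Numbers mean gas-phase electronic energy, measured from the starting form. The turn goes over a 6.2 kcal/mol barrier. The path started from one starting conformer. The end lies at 0.7 kcal/mol against the start, which counts as level. Only this passage was computed, not the one that brings N5 past C9.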